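At the reactant end of the path sits a plain carbamate, `C[CH2:5][NH:7][C:6](=O)[O:4]C`. I read it as I read any starting material, from one end to the other. A methyl group sits on the oxygen O4, and O4 is joined to the carbonyl carbon C6. C6 is joined to the nitrogen N7, and N7 carries a hydrogen and an ethyl group, bound through its methylene carbon C5. C6 therefore has three neighbours: O4, N7 and the carbonyl oxygen. At this end of the path each of those bonds stands as drawn.

Now the reaction as drawn: `C[O:4][C:6](=O)[NH:7][CH2:5]C>>C[O:4][CH2:5]C.O=[C:6]=[NH:7]`. The two sides tell me what has to happen. The ethyl group ends up on O4 in an ether, `C[CH2:5][O:4]C`, and the rest of the carbamate leaves as the small molecule `[NH:7]=[C:6]=O`. Going through the bonds, C5-O4 forms, C5-N7 breaks, C6-O4 breaks, and N7-C6 rises to a double bond. Each of the four atoms appears in two of those changes. The methyl group on O4 and the methyl end of the ethyl group are bystanders in the drawing, with no bond of theirs on the list. The reacting atoms C5, O4, C6 and N7 form a ring of four atoms at the transition state.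

Anyone planning around this step wants a few things settled. How high is the transition state? Where on the path does it lie? And do the bonds change together or one after the other?

Barriers are counted from the minimum at the reactant end of the path; unless something else is named they are given in electronic energy, in the gas phase, at B3LYP-D3(BJ)/def2-SVP. Throughout, bond orders are Wiberg bond orders in the IAO basis.

On the path itself, I look at the gap between C5 and O4, and at the two bonds that have to break. 2% into the stretch of the path in which the bonds change, the electronic energy at B3LYP-D3(BJ)/def2-SVP in the gas phase stands at 33.8 kcal/mol above the minimum at the reactant end of the path; C5-O4 is 2.33 Å long (bond order 0.02), C5-N7 is 1.71 Å long (0.90), C6-O4 is 1.37 Å long (0.96).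

Next comes the top of the climb, the figure anyone planning this step looks for. The calculation puts it at a barrier in electronic energy above the minimum at the reactant end of the path at B3LYP-D3(BJ)/def2-SVP in the gas phase that comes to 89.5 kcal/mol. Beside it stands a barrier in electronic energy above the minimum at the reactant end of the path at ωB97M-V/def2-TZVP//B3LYP-D3(BJ)/def2-SVP in the gas phase that comes to 90.6 kcal/mol.

As for the place of that top on the path, the transition state lies at 38% of the stretch of the path in which the bonds change. Judged by how far the bond changes have come, the transition state is central.

Now the sequence among the bonds. Along the path the bonds change in one stage. Within that stage, along the path C6-O4 lags behind C5-N7. The marks along the path give the detail for the two bonds that break. C5-N7 reaches half of its change at 33% of the stretch of the path in which the bonds change, and C6-O4 reaches half of its change at 64% of that stretch. For the new bond, C5-O4 reaches half of its change at 45% of that stretch.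

Past the top, the place to look is O4 with its two carbons, and then C5 with its link to N7. 51% into the stretch of the path in which the bonds change, the electronic energy at B3LYP-D3(BJ)/def2-SVP in the gas phase stands at 81.3 kcal/mol above the minimum at the reactant end of the path; C5-O4 is 1.89 Å long (bond order 0.60), C5-N7 is 2.37 Å long (0.11), C6-O4 is 1.55 Å long (0.64). The point at 51% of that stretch is not the path's end: its energy stands 54.1 kcal/mol above the minimum at the product end of the path. The calculation gives the step a 27.2 kcal/mol reaction energy in electronic energy between the minima at the two ends of the path at B3LYP-D3(BJ)/def2-SVP in the gas phase.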